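`C[C:8]1(C)[CH:6]=[C:5](c2cc(F)cc(F)c2)[CH:7]=[CH:9][S:1]1>>C[C:8](C)=[CH:6]/[C:5](c1cc(F)cc(F)c1)=[CH:7]\[CH:9]=[S:1]`

`CC(C)(C)[C:5]1=[CH:6][C:8](C)(C)[S:1][CH:9]=[CH:7]1>>CC(C)(C)/[C:5]([CH:6]=[C:8](C)C)=[CH:7]/[CH:9]=[S:1]`

Read from left to right, both reactions drawn here are of one class: each is a six-electron ring opening of a 2H-thiopyran, in which the bond from sulfur to the saturated ring carbon breaks, to an open-chain thiocarbonyl compound with a cis middle double bond.

One change separates the two structures: the 3,5-difluorophenyl member has a 3,5-difluorophenyl group on C5, and the tert-butyl member has a tert-butyl group on that atom. Everything else in the two drawings is identical. Each reactant is a six-membered ring, running S1, C8, C6, C5, C7, C9 and back to S1. C8 is the saturated ring carbon and carries two methyl groups. C6-C5 and C7-C9 are the two ring double bonds, and S1 is singly bonded to both C8 and C9.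

In both members, S1-C8 breaks, and no bond forms between atoms that start out unconnected. Along the carbon chain, C6-C5 drops to a single bond and C7-C9 drops to a single bond. C8-C6, C5-C7 and S1-C9 each rise to a double bond.

The varied group stays attached to C5 throughout. C5 is neither end of the breaking bond: it stands two bonds from C8 and directly across the ring from S1. It is, however, the atom shared by C6-C5 and C5-C7, so the group sits on the middle of the rearranging chain.

Each product is an open chain. S1 is doubly bonded to C9 at one end, C8 with its two methyl groups is doubly bonded to C6 at the other, and C5 keeps the varied group midway along.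

The geometries come from B3LYP-D3(BJ)/def2-SVP for both levels; for either member a barrier is the height above the reactant at its lowest located minimum; all barriers here are electronic energies in the gas phase; which barrier is the lower is said only for gaps over 1.0 kcal/mol.

The barriers at M06-2X/def2-TZVP are 28.8 kcal/mol for the 3,5-difluorophenyl member and 30.2 kcal/mol for the tert-butyl member; the 3,5-difluorophenyl member's is the lower by 1.4 kcal/mol.

At ωB97M-V/def2-TZVP, the 3,5-difluorophenyl member has a barrier of 30.2 kcal/mol and the tert-butyl member one of 31.4 kcal/mol; between the two lies a gap of 1.2 kcal/mol, the 3,5-difluorophenyl member being the lower.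

The barriers move by +1.4 kcal/mol for the 3,5-difluorophenyl member and by +1.2 kcal/mol for the tert-butyl member between M06-2X/def2-TZVP and ωB97M-V/def2-TZVP; the gap between the two, counted as the tert-butyl member's barrier less the 3,5-difluorophenyl member's, changes from +1.4 kcal/mol to +1.2 kcal/mol, by 0.2 kcal/mol.

Taking the counted pairs of the class together, 263 pairs of 242 reactions, by size, the median move is 1.2 kcal/mol for a barrier and 0.2 kcal/mol for a gap, and eight gaps of ten move by 0.4 kcal/mol or less; where the gap is called at M06-2X/def2-TZVP, in 154 pairs, the order holds at ωB97M-V/def2-TZVP in 148, turns in none and is too close to call in 6; this pair is one of those counted.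

Turning to a further pair of the class, carry the gap over from M06-2X/def2-TZVP to ωB97M-V/def2-TZVP unchanged and allow 0.4 kcal/mol, which covers eight cases of ten; against a gap's 0.2 kcal/mol, a barrier's own median move is 1.2 kcal/mol: twice as much or more; how true either level is lies outside these numbers.

Worked on this pair: a move of 0.2 kcal/mol, within the allowance of 0.4 kcal/mol; the pair's order holds: the 3,5-difluorophenyl member has the lower barrier at M06-2X/def2-TZVP and at ωB97M-V/def2-TZVP.

How often such an estimate holds was counted on some computed cases of the class; for further cases it may hold less often.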